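I start with what is drawn. The whole step is `[H]/N=[C:6](\NN)[CH2:9][NH:8][CH:1]=O>>[NH:8]=[CH2:9].[H]/N=[C:6](\NN)[CH:1]=O`. I read the left side. C6 carries an imino nitrogen and a hydrazino group. C6 also carries C9, a methylene carbon. C9 is bonded to N8, a nitrogen with one hydrogen. N8 carries a formyl group, and C1 is the formyl carbon. So the chain runs C6, C9, N8, C1.

I read the right side. There are two molecules. One holds only C9 and N8, with a double bond between them. The other keeps C6 with its two nitrogen groups, and the formyl group now sits directly on C6.

Now I commit to the list of bonds. C6-C1 forms. C9-C6 breaks. N8-C1 breaks. C9-N8 rises to a double bond. That makes one new bond and two lost ones. No bond to hydrogen is on the list. The reacting atoms form a ring of four atoms at the transition state.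

What would one make of this from the structures alone? The forecaster reasoned that a ring of four atoms would be costly. It argued that the lone pair of the hydrazino group should push electron density toward C6. The forecaster pictured C6 attacking the carbonyl carbon C1. It expected the carbonyl oxygen to take on negative character during that attack. The forecaster assumed that N8 would let go of C1 only once C6-C1 was well advanced. So C6-C1 was expected to change before N8-C1. The forecaster concluded that the path would run in two stages within one barrier. It judged that the transition state would be central. It reasoned that the ring and the poor leaving character of N8 would both add to the barrier. It guessed one figure for the barrier from these costs.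

Now I follow the path from the reactant end. What follows is electronic energy at B3LYP-D3(BJ)/def2-SVP in the gas phase wherever nothing else is named, with each barrier counted from the minimum at the reactant end of the path. I will need bond orders as well. Charges are IAO charges and bond orders are Wiberg bond orders in the IAO basis.

Three bonds carry the step: C6-C1, C9-C6 and N8-C1. I want their lengths and orders at a point right at the start of the stretch. 2% into the stretch of the path in which the bonds change, the electronic energy at B3LYP-D3(BJ)/def2-SVP in the gas phase stands at 26.5 kcal/mol above the minimum at the reactant end of the path; C6-C1 is 2.39 Å long (bond order 0.03), C9-C6 is 1.65 Å long (0.92), N8-C1 is 1.40 Å long (1.09).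

Next I look for the top of the climb. Where does it lie? The transition state lies at 51% of the stretch of the path in which the bonds change. What do the same three bonds look like up there? 51% into the stretch of the path in which the bonds change, the electronic energy at B3LYP-D3(BJ)/def2-SVP in the gas phase stands at 93.3 kcal/mol above the minimum at the reactant end of the path; C6-C1 is 1.88 Å long (bond order 0.52), C9-C6 is 2.18 Å long (0.26), N8-C1 is 1.61 Å long (0.71).

I compare the bonds at that point, one pair at a time. At the transition state, C6-C1 is less advanced than C9-C6. C9-C6 is further along than N8-C1 at the transition state. The blind forecast that the transition state would be central holds: judged by how far the bond changes have come, the transition state is central.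

How high is that top? For the climb to the saddle point the calculation gives a barrier in electronic energy above the minimum at the reactant end of the path at B3LYP-D3(BJ)/def2-SVP in the gas phase that comes to 93.3 kcal/mol. Beside it stands a barrier in electronic energy above the minimum at the reactant end of the path at ωB97M-V/def2-TZVP//B3LYP-D3(BJ)/def2-SVP in the gas phase that comes to 95.7 kcal/mol. On the height, the blind forecast of 50.0 kcal/mol for the barrier in electronic energy above the minimum at the reactant end of the path at B3LYP-D3(BJ)/def2-SVP in the gas phase came out 43.3 kcal/mol too low.

Do the bonds change together or one after the other? I take the two breaking bonds now. Along the path C9-C6 changes before N8-C1. I place each of them on the stretch. C9-C6 is half changed at 42% of the stretch of the path in which the bonds change. N8-C1 is half changed at 58% of that stretch. Then I turn to the remaining pair of bonds. The blind forecast that C6-C1 would change before N8-C1 along the path has the numbers leaning its way: at the transition state they put C6-C1 ahead, though not by enough on every measure for a firm call. The shape of the path comes next: the forecast that the path would run in two stages does not hold: the path has a single stage.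

I go on past the top. The same three bonds are still what I watch. I take them once more at the far edge of the stretch. 99% into the stretch of the path in which the bonds change, the electronic energy at B3LYP-D3(BJ)/def2-SVP in the gas phase stands at 49.7 kcal/mol above the minimum at the reactant end of the path; C6-C1 is 1.54 Å long (bond order 0.93), C9-C6 is 2.64 Å long (0.01), N8-C1 is 2.17 Å long (0.15). At 99% of that stretch the path is not yet at its end: the energy there lies 18.4 kcal/mol above the minimum at the product end of the path. That leaves a 31.3 kcal/mol reaction energy in electronic energy between the minima at the two ends of the path at B3LYP-D3(BJ)/def2-SVP in the gas phase.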